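A: In `CCC[C:9](/[CH:4]=[CH:10]\[CH:8]=[CH2:2])=[CH:3]/[CH:11]=[CH2:1]>>CCC[C:9]1=[CH:4]/[CH:10]=[CH:8]\[CH2:2][CH2:1]/[CH:11]=[CH:3]\1`, the one bond to make is C2-C1. No bond breaks outright. C2-C8, C10-C4, C9-C3 and C11-C1 each drop to a single bond, while C8-C10, C4-C9 and C3-C11 each rise to a double bond.

B: So the two ends of the chain meet. What ring comes of it?

A: An eight-membered ring carrying three double bonds.

B: And what sits on the atoms involved?

A: C2 and C1 are methylene ends with no substituent. The propyl group stands on C9, in the interior of the chain.

B: That leaves three questions. How long is C2-C1 at the transition state, what happens along the chain, and does one end give electrons to the other?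

A: Place the step first. The step drawn here, read from left to right, is an 8 pi electrocyclic ring closure of an octatetraene. The barrier is counted from the lowest conformer of the tetraene; the reactant end of the computed path is a coiled form of the chain that lies above that conformer, so a height counted from that end is smaller and is not the barrier of the reaction.

B: Then the transition state. How long is the new bond?

A: The optimised structure has C2-C1 measuring 2.33 Å at the transition state, next to C2-C1 measuring 1.53 Å at the product end of the path.

B: Is that one saddle point?

A: It has a single imaginary frequency of 316i cm-1. Charges are IAO charges and bond orders are Wiberg bond orders in the IAO basis, at B3LYP-D3(BJ)/def2-SVP.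

B: How far has the new bond come?

A: The structure has C2-C1 with a bond order of 0.30 at the transition state. C2-C1 has covered 29% of the way to its product bond order.

B: And the chain bonds?

A: The outer pair drawn double in the reactant shows C2-C8 with a bond order of 1.55 and C11-C1 with a bond order of 1.55. The inner pair shows C10-C4 with a bond order of 1.51 and C9-C3 with a bond order of 1.47. Those drawn single in the reactant show C8-C10 with a bond order of 1.33, C4-C9 with a bond order of 1.31 and C3-C11 with a bond order of 1.34.

B: Now the electrons. What do the two ends carry?

A: The calculation has a charge of -0.27 e on C2 at the reactant end of the path, and then a charge of -0.24 e on C2 at the transition state. At the other end stand a charge of -0.27 e on C1 at the reactant end of the path and a charge of -0.25 e on C1 at the transition state.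

B: Where on the path does that put the saddle point?

A: This is an early transition state.

B: How high is the climb?

A: Unless the sentence names something else, read every energy as electronic energy at ωB97M-V/def2-TZVP on geometries from B3LYP-D3(BJ)/def2-SVP in the gas phase and every barrier as measured from the reactant at its lowest located minimum. On that footing the step faces a barrier that comes to 17.6 kcal/mol in electronic energy above the reactant at its lowest located minimum at ωB97M-V/def2-TZVP//B3LYP-D3(BJ)/def2-SVP in the gas phase.

B: And where does it end?

A: The step ends with a reaction energy of -16.4 kcal/mol in electronic energy between the reactant and the product, each at its lowest located minimum at ωB97M-V/def2-TZVP//B3LYP-D3(BJ)/def2-SVP in the gas phase.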